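What does exchanging one group on the alkene do to the cycloaddition of `C#[N+][CH2-]`, both to its barrier and to the way its new bonds are made? In the formyl member the alkene is `C=C(C)C=O`; in the cyclopropyl member it is `C=C(C)C1CC1`. With labels on the reacting atoms, the formyl member reads `[CH:4]#[N+:7][CH2-:9].C[C:2](C=O)=[CH2:3]>>C[C@:2]1(C=O)[CH2:9][N:7]=[CH:4][CH2:3]1`. Both alkenes carry a methyl group on C2, and the second group on C2 is the one that differs. C4-C3 forms and C9-C2 forms, while C3-C2 drops to a single bond and C4-N7 drops from a triple to a double bond. The products, `C[C@@:2]1(C=O)[CH2:3][CH:4]=[N:7][CH2:9]1` and `C[C@:2]1(C2CC2)[CH2:3][CH:4]=[N:7][CH2:9]1`, each have a five-membered ring. The varied group sits on C2, an atom that gains a bond, and C3 is the neighbouring atom. How high is the barrier in each member? What happens at each forming bond, and how evenly do the two develop?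

For the energies, unless something else is named, an energy here is an electronic energy at ωB97M-V/def2-TZVP on geometries from B3LYP-D3(BJ)/def2-SVP in the gas phase, and a barrier is counted from the separated molecules. In the calculation, from the formyl member to the cyclopropyl member the barrier in electronic energy above the separated molecules at ωB97M-V/def2-TZVP//B3LYP-D3(BJ)/def2-SVP in the gas phase goes up by 7.8 kcal/mol, from 2.7 kcal/mol to 10.5 kcal/mol.

Now the transition states. The group sits on C2. The bond to ask about at that atom is C9-C2. In the optimised structures, C9-C2 at the transition state of the cyclopropyl member, 2.47 Å, is shorter than that bond at the transition state of the formyl member, 2.69 Å. The next bond to ask about is C4-C3, at the neighbouring carbon. There, C4-C3 at the transition state of the cyclopropyl member, 2.39 Å, is longer than that bond at the transition state of the formyl member, 2.30 Å. By bond order is meant the Wiberg bond order in the IAO basis, at B3LYP-D3(BJ)/def2-SVP. How much of their change in bond order have the two forming bonds made? The mean share of their change in bond order that the two forming bonds have made at the transition state of the formyl member, 21%, and that at the transition state of the cyclopropyl member, 25%, are about the same, and the transition state is early in both members. How evenly do the two bonds change? The calculation finds that the synchronicity at the transition state of the formyl member, 0.70, is smaller than that at the transition state of the cyclopropyl member, 0.97. At the transition state of the cyclopropyl member, C4-C3 and C9-C2 are about equally far along.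

Where does the step end? The reaction energy in electronic energy between the separate, relaxed molecules of the two sides at ωB97M-V/def2-TZVP//B3LYP-D3(BJ)/def2-SVP in the gas phase for the formyl member, -72.7 kcal/mol, is higher than that for the cyclopropyl member, -74.5 kcal/mol. A further pair of barriers comes from the geometry optimisations: the barrier in electronic energy above the separated molecules at B3LYP-D3(BJ)/def2-SVP in the gas phase for the formyl member, -0.7 kcal/mol, is lower than that for the cyclopropyl member, 7.6 kcal/mol.

Does the C4-C3 distance at the transition state go along with the barrier here?

In this pair the lower barrier in electronic energy above the separated molecules at ωB97M-V/def2-TZVP//B3LYP-D3(BJ)/def2-SVP in the gas phase goes with the shorter C4-C3 distance at the transition state.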